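Look at the groups on this ring: `CO[C@@H:7]1[C:3](=O)[CH:6]=[C:2]1C(F)F>>CO/[CH:7]=[C:2](/C(F)F)[CH:6]=[C:3]=O`. The ring on the left has four atoms. C7 carries a methoxy group and a hydrogen, C3 is the carbonyl carbon, C6 carries a hydrogen, and C2 carries the difluoromethyl group. Which bonds have to change? C3-C7 breaks, C3-C6 rises to a double bond, C2-C7 rises to a double bond, and C6-C2 drops to a single bond.

The step drawn here, read from left to right, is an electrocyclic ring opening of a cyclobutenone to a vinylketene.

What would you expect from these structures? The forecaster reasoned that a lone-pair donor on C7 should prefer to rotate outward, away from the ketene end. It inferred from the drawn product that the methoxy group had turned inward. The forecaster expected that direction to raise the barrier. It judged the difluoromethyl group a spectator. For the overall energy, the forecaster reasoned that opening the ring would help, and that a ketene would be a weaker carbonyl unit than the ketone it replaces. It concluded that the open isomer should lie slightly above the reactant.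

So how high is the climb? Barriers are counted from the reactant at its lowest located minimum; unless something else is named they are given in electronic energy, in the gas phase, at ωB97M-V/def2-TZVP//B3LYP-D3(BJ)/def2-SVP. For this ring opening the calculation gives a barrier in electronic energy above the reactant at its lowest located minimum at ωB97M-V/def2-TZVP//B3LYP-D3(BJ)/def2-SVP in the gas phase that comes to 38.0 kcal/mol. The blind forecast of 36.0 kcal/mol for the barrier in electronic energy above the reactant at its lowest located minimum at ωB97M-V/def2-TZVP//B3LYP-D3(BJ)/def2-SVP in the gas phase lies 2.0 kcal/mol under the calculated value and counts as a hit.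

Does the zero matter? The path has a minimum at its reactant end, a starting point of its own. Counting from it, you read a barrier in electronic energy above the minimum at the reactant end of the path at ωB97M-V/def2-TZVP//B3LYP-D3(BJ)/def2-SVP in the gas phase that comes to 36.3 kcal/mol.

Now, what does the choice of method do to the barrier? Keeping the structures of the saddle point and of the minima on both sides as B3LYP-D3(BJ)/def2-SVP gave them, the barrier in electronic energy above the reactant at its lowest located minimum in the gas phase is 34.8 kcal/mol at B3LYP-D3(BJ)/def2-SVP, 33.6 kcal/mol at B3LYP-D3(BJ)/def2-TZVP, 38.8 kcal/mol at ωB97X-D/def2-TZVP and 38.0 kcal/mol at ωB97M-V/def2-TZVP. Take the shifts one at a time: going from B3LYP-D3(BJ)/def2-SVP to B3LYP-D3(BJ)/def2-TZVP//B3LYP-D3(BJ)/def2-SVP, in electronic energy in the gas phase, lowers the barrier, counted from the reactant at its lowest located minimum, by 1.2 kcal/mol. And the other functional? Going from B3LYP-D3(BJ)/def2-SVP to ωB97X-D/def2-TZVP//B3LYP-D3(BJ)/def2-SVP, in electronic energy in the gas phase, raises the barrier, counted from the reactant at its lowest located minimum, by 4.0 kcal/mol.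

Finally, where does the path end? The two sides of the step are separated by a reaction energy in electronic energy between the separate, relaxed molecules of the two sides at ωB97M-V/def2-TZVP//B3LYP-D3(BJ)/def2-SVP in the gas phase that comes to -7.9 kcal/mol. The blind forecast of 3.0 kcal/mol for the reaction energy in electronic energy between the separate, relaxed molecules of the two sides at ωB97M-V/def2-TZVP//B3LYP-D3(BJ)/def2-SVP in the gas phase lies 10.9 kcal/mol over the calculated value.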